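Exam question: in the step `C[c:3]1[c:9](N)o[cH:5][cH:7]1>>C[C:3]1=[CH:7][C@@H:5]2O[C@@:9]21N`, which bonds change between the labelled atoms, and what is to be allowed for on the barrier of a next step of its class?

Answer: one bond has to be made, C9-C5. No bond has to be broken as drawn; C9-C3, C3-C7 and C5-C7 change in order. By its class are meant the steps of two public data sets, computed anew, that share its pattern of bonds formed, broken and changed in order between the same elements.

The reactant `C[c:3]1[cH:7][cH:5]o[c:9]1N` is a furan, a five-membered ring of one oxygen and four carbons. The ring oxygen is bonded to C9 and to C5, and these two carbons have no bond to each other in the reactant. As drawn with alternating bonds, the ring has a double bond at C9-C3 and another at C5-C7, and C3-C7 is a single bond. C9 carries an amino group, C3 carries a methyl group, and C5 and C7 carry one hydrogen each.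

In the step, C9-C5 forms across the ring. C9-C3 drops to a single bond, C5-C7 drops to a single bond, and C3-C7 rises to a double bond. Nothing is added or lost, and the product `C[C:3]1=[CH:7][C@@H:5]2O[C@:9]12N` is an isomer of the reactant. It is a bicycle in which the new bond C9-C5 is shared by two new rings: a three-membered ring of C9, C5 and the oxygen, and a four-membered ring of C9, C3, C7 and C5. C9 now bears the oxygen, the amino group, C3 and C5. C5 bears the oxygen, C7, C9 and its hydrogen. C3 bears its methyl group, and C7 its hydrogen.

Geometries from B3LYP-D3(BJ)/def2-SVP; on them electronic energies in the gas phase, barriers from the minimum at the reactant end of the path. -0.9 kcal/mol: by so much this step's barrier moves from M06-2X/def2-TZVP, 89.2 kcal/mol, to ωB97M-V/def2-TZVP, 88.3 kcal/mol. Over 59 steps of the class, computed alike, that change has a median of -1.2 kcal/mol; its middle eight tenths run from -2.1 kcal/mol to -0.6 kcal/mol: this step lies inside that span. Add the class's median to a barrier at M06-2X/def2-TZVP: in eight of ten or more of these steps the sum lay within 0.9 kcal/mol of the barrier at ωB97M-V/def2-TZVP; on a next step of the class allow for as much. This step's own sum, 88.0 kcal/mol, misses its barrier at ωB97M-V/def2-TZVP by 0.3 kcal/mol: within the allowance; with nothing added the two barriers lie 0.9 kcal/mol apart; this step is one of the 59 steps counted.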